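`[CH:3]#[N+:4][CH2-:6].C/[N:5]=[CH:9]/CC(F)(F)F>>C[N:5]1[CH2:6][N:4]=[CH:3][C@@H:9]1CC(F)(F)F`

`CC[C:3]#[N+:4][CH2-:6].C/[N:5]=[CH:9]/CC(F)(F)F>>CC[C:3]1=[N:4][CH2:6][N:5](C)[C@@H:9]1CC(F)(F)F`

The two reactions shown share their class: either one, taken from left to right as drawn, is a 1,3-dipolar cycloaddition of a nitrile ylide to an imine.

The single change between the two structures is the group on C3: a hydrogen atom in the hydrogen member, an ethyl group in the ethyl member. On the left-hand side of each reaction stand two molecules. One is the nitrile ylide, a chain of C3, N4 and C6, with a triple bond from C3 to N4, a formal positive charge on N4 and a formal negative charge on the methylene end C6. The other is the imine, with a double bond from N5 to C9; N5 carries a methyl group and C9 a trifluoroethyl group. On the right-hand side stands one molecule, a five-membered ring of C3, N4, C6, N5 and C9, with no formal charges. Two bonds form: C3-C9 and C6-N5. C9-N5 drops to a single bond. The triple bond at C3 is gone as well, and a double bond to N4 stands in its place. In both reactions the varied group sits on C3, an atom whose bonds change, on the left-hand side and on the right-hand side alike; in the product C3 is a ring atom.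

Reaction energies are ranked with their signs, the more negative being the lower, and not ranked at 1.0 kcal/mol or less apart; both reaction energies are defined alike: the difference between the separate, relaxed molecules of the two sides, with the left-hand side subtracted; the level B3LYP-D3(BJ)/def2-SVP and the gas phase are common to the four reaction energies; reactants and products keep the structures optimised at B3LYP-D3(BJ)/def2-SVP, where their harmonic frequencies are computed as well; the conditions behind a free energy are an ideal gas at 1 atm for each molecule, and 298.15 K; two molecules end as one in both reactions: translation and rotation are given up for vibration, a loss of entropy that the free energy counts and the electronic energy does not.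

In electronic energy the reaction energy of the hydrogen member is -61.6 kcal/mol and that of the ethyl member -63.1 kcal/mol, so that the ethyl member lies 1.5 kcal/mol lower.

Taken in free energy, the reaction energy is -42.4 kcal/mol in the hydrogen member's case and -43.3 kcal/mol in the ethyl member's; neither is named as the lower, since 0.9 kcal/mol is too close to call.

Run the ethyl member's reaction forwards and the hydrogen member's backwards, on paper: the energy of that exchange is the ethyl member's reaction energy less the hydrogen member's.

From electronic energy to free energy, +19.2 kcal/mol is the shift of the hydrogen member's reaction energy and +19.8 kcal/mol that of the ethyl member's; the difference was -1.5 kcal/mol and becomes -0.9 kcal/mol: a change of 0.6 kcal/mol.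

Within the class (41 counted pairs from 41 reactions), this change of the kind of energy shifts a reaction energy by 19.2 kcal/mol and the difference within a pair by 0.3 kcal/mol, median sizes; in eight pairs out of ten the difference changes by at most 0.5 kcal/mol; a lower member can be named in electronic energy in 35 pairs: in free energy the same member is lower in 32, the other in none, and the call is too close in 3; the pairs counted for the class include this pair.

Looking ahead to the next pair of this class, the difference in free energy can be put equal to the one in electronic energy, a rule that is off by 0.5 kcal/mol or less eight times out of ten; in 32 of the 35 ranked pairs the lower member stays the same; single reaction energies are shifted at least twice as much, 19.2 kcal/mol against 0.3 kcal/mol in the median; the accuracy of the harmonic treatment is not what these counts test.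

This pair: a change of 0.6 kcal/mol in the difference, outside the 0.5 kcal/mol that covers eight pairs in ten; the ranking that can be given in electronic energy, with the ethyl member lower, is too close to call in free energy.

How often such an estimate holds was counted on some computed cases of the class; for further cases it may hold less often.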